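`C1C[CH:8]1[OH:7]`

Look at the ring in which the bonds change: at the saddle point the reacting atoms H7, O7, C8 and H8 form a ring of four atoms. You can read the whole step off that ring. The starting molecule is `C1C[CH:8]1[OH:7]`, a three-membered carbon ring whose carbon C8 carries a hydrogen, H8, and a hydroxyl group, O7 with H7.

What has to happen? C8-H8 breaks and O7-H7 breaks. The two hydrogens that are set free join each other, and H7-H8 forms. O7-C8 rises to a double bond. What leaves is `[H][H]`, and what stays is `O=C1CC1`. The two other carbons of the small ring keep all their bonds as drawn.

Now to the way the energies were obtained. The saddle point and the minima on both sides of it were optimised at B3LYP-D3(BJ)/def2-SVP, and every other level you will hear of is a single point on those structures. Before any energy, the convention: unless something else is named, an energy here is an electronic energy at B3LYP-D3(BJ)/def2-SVP in the gas phase, and a barrier is counted from the minimum at the reactant end of the path.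

Two questions are open. How high is the barrier of this step? And how does its value differ among the levels?

We take the levels one after another. For the geometry's own level the calculation gives a barrier in electronic energy above the minimum at the reactant end of the path at B3LYP-D3(BJ)/def2-SVP in the gas phase that comes to 94.7 kcal/mol. Leave the dispersion term out and you have a barrier in electronic energy above the minimum at the reactant end of the path at B3LYP/def2-SVP//B3LYP-D3(BJ)/def2-SVP in the gas phase that comes to 95.1 kcal/mol. Next in the row stands a barrier in electronic energy above the minimum at the reactant end of the path at M06-2X/def2-TZVP//B3LYP-D3(BJ)/def2-SVP in the gas phase that comes to 99.4 kcal/mol. The fourth level yields a barrier in electronic energy above the minimum at the reactant end of the path at ωB97M-V/def2-TZVP//B3LYP-D3(BJ)/def2-SVP in the gas phase that comes to 97.4 kcal/mol.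

And where does the path end? For the geometry's own level the computed result is a reaction energy of 32.5 kcal/mol in electronic energy between the minima at the two ends of the path at B3LYP-D3(BJ)/def2-SVP in the gas phase. The second level has a reaction energy of 32.2 kcal/mol in electronic energy between the minima at the two ends of the path at B3LYP/def2-SVP//B3LYP-D3(BJ)/def2-SVP in the gas phase. Then you meet a reaction energy of 36.4 kcal/mol in electronic energy between the minima at the two ends of the path at M06-2X/def2-TZVP//B3LYP-D3(BJ)/def2-SVP in the gas phase. The row closes with a reaction energy of 35.0 kcal/mol in electronic energy between the minima at the two ends of the path at ωB97M-V/def2-TZVP//B3LYP-D3(BJ)/def2-SVP in the gas phase.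

Now the shifts of the barrier against the geometry's own level, in the same order. What does the dispersion term do? Here, at B3LYP-D3(BJ)/def2-SVP, in electronic energy, the D3(BJ) dispersion term moves the barrier, counted from the minimum at the reactant end of the path, by 0.4 kcal/mol, which counts as about the same. As for the third level, going from B3LYP-D3(BJ)/def2-SVP to M06-2X/def2-TZVP//B3LYP-D3(BJ)/def2-SVP, in electronic energy in the gas phase, raises the barrier, counted from the minimum at the reactant end of the path, by 4.7 kcal/mol. And for the fourth, going from B3LYP-D3(BJ)/def2-SVP to ωB97M-V/def2-TZVP//B3LYP-D3(BJ)/def2-SVP, in electronic energy in the gas phase, raises the barrier, counted from the minimum at the reactant end of the path, by 2.7 kcal/mol.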